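Let us put the reactant on the board, `C/[CH:2]=[C:5](/O)[C:7](O)(O)[CH:1]=O`, and read it slowly. C7 is the carbon in the middle: it carries two hydroxyl groups, and its other two bonds go to the aldehyde carbon C1 and to C5. C5 bears a hydroxyl group of its own and is drawn with a double bond to C2. C2 has one hydrogen and a methyl group. So we have an enol next to a carbon with two hydroxyl groups, and a formyl group hanging on that carbon.

Now the product, `C[C@H:2]([CH:1]=O)[C:5](O)=[C:7](O)O`. The formyl group is now attached to C2, which has become a stereocentre with methyl, hydrogen, formyl and C5 around it. Reading the two drawings against each other, C1-C2 forms and C7-C1 breaks. C5-C2 drops to a single bond, and C7-C5 rises to a double bond, which leaves C7 as an alkene carbon still holding its two hydroxyl groups. The formyl carbon moves from one end of the three-carbon unit C7, C5, C2 to the other, and at the transition state the reacting atoms C1, C2, C5 and C7 form a ring of four atoms.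

What do we want to know? Where along the path does the transition state lie? How high is it? Does the path run through in one go, or does it pause somewhere? And where do the two bonds to C1 stand as we walk along?

Two conventions, so that we all read the numbers the same way. For the energies, unless something else is named, an energy here is an electronic energy at B3LYP-D3(BJ)/def2-SVP in the gas phase, and a barrier is counted from the minimum at the reactant end of the path. For the electronic bookkeeping, the charges are IAO charges and the bond orders are of Wiberg's kind, in the IAO basis.

On the overall form of the profile, the path has a single stage. We start walking from the reactant end and keep our eyes on C1 and its two partners, C7 and C2. Our opening stop on the way up looks like this: 27% into the stretch of the path in which the bonds change, the electronic energy at B3LYP-D3(BJ)/def2-SVP in the gas phase stands at 27.6 kcal/mol above the minimum at the reactant end of the path; C1-C2 is 2.27 Å long (bond order 0.18), C7-C1 is 1.64 Å long (0.81).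

Next we look for the top. In the calculation the transition state comes at 54% of the stretch of the path in which the bonds change, and judged by how far the bond changes have come, the transition state is central. For the two bonds to the migrating carbon we have a marker each: C1-C2 reaches half of its change at 52% of the stretch of the path in which the bonds change, and C7-C1 reaches half of its change at 58% of that stretch.

How high is that top? The path itself shows a 46.4 kcal/mol barrier in electronic energy above the minimum at the reactant end of the path at B3LYP-D3(BJ)/def2-SVP in the gas phase. A single-point energy on the same geometries yields a 48.7 kcal/mol barrier in electronic energy above the minimum at the reactant end of the path at ωB97M-V/def2-TZVP//B3LYP-D3(BJ)/def2-SVP in the gas phase.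

What remains is the far side. There we look at the same two distances again, now with the formyl carbon close to C2, and we ask what is left of its link to C7. Near the product end, 99% into the stretch of the path in which the bonds change, the electronic energy at B3LYP-D3(BJ)/def2-SVP in the gas phase stands at 13.0 kcal/mol above the minimum at the reactant end of the path; C1-C2 is 1.52 Å long (bond order 0.95), C7-C1 is 2.38 Å long (0.10).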